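`C[C:4]1=[C:6](C2CCCC2)[CH2:8][C:3](=[O:2])[CH2:5]1>>C[C:4]([C:6](C1CCCC1)=[CH2:8])=[CH2:5].[C-:3]#[O+:2]`

`C[C:4]1=[C:6](c2ccccc2Cl)[CH2:8][C:3](=[O:2])[CH2:5]1>>C[C:4]([C:6](c1ccccc1Cl)=[CH2:8])=[CH2:5].[C-:3]#[O+:2]`

As drawn, from left to right, either reaction is a cheletropic loss of carbon monoxide from a cyclic ketone to a diene.

The cyclopentyl member and the 2-chlorophenyl member share one ring skeleton and one set of bond changes. Each starts from a five-membered cyclic ketone with a carbon-carbon double bond in the ring. Going round that ring from the carbonyl carbon C3, you meet the methylene C8, then the alkene carbons C6 and C4, then the methylene C5, which is bonded to C3. C3 carries O2, and C4 carries a methyl group. In both reactions C8-C3 and C5-C3 break, and no new bond forms between separate atoms. C3 leaves with O2 as carbon monoxide, and C3-O2 rises to a triple bond. In the remaining chain, C8-C6 rises to a double bond, C4-C5 rises to a double bond, and C6-C4 drops to a single bond. The second product is a diene with methylene ends at C8 and C5. The one group that differs sits on C6. In the cyclopentyl member it is a saturated carbon ring, and in the 2-chlorophenyl member it is a benzene ring with chlorine on the carbon next to the point of attachment. C6 is an atom of C8-C6 and of C6-C4. It stands next to C8, an end of the breaking bond C8-C3, and has no bond to C3.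

The level and the medium stay the same throughout: B3LYP-D3(BJ)/def2-SVP, in the gas phase; for either member a barrier is the height above the reactant at its lowest located minimum; no structure is optimised anew for the other kind of energy: geometries and harmonic frequencies are those of B3LYP-D3(BJ)/def2-SVP; gaps of 1.0 kcal/mol or less are left uncalled; the free energies are for 298.15 K, each molecule taken as an ideal gas at 1 atm.

In electronic energy, the cyclopentyl member has a barrier of 56.4 kcal/mol and the 2-chlorophenyl member one of 55.4 kcal/mol; the gap, 1.0 kcal/mol, is too close to call.

The cyclopentyl member's barrier stands at 54.3 kcal/mol and the 2-chlorophenyl member's at 53.0 kcal/mol in free energy: the two lie 1.3 kcal/mol apart, and the 2-chlorophenyl member has the lower barrier.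

From electronic energy to free energy the cyclopentyl member's barrier moves by -2.1 kcal/mol and the 2-chlorophenyl member's by -2.4 kcal/mol; the gap between the two, counted as the 2-chlorophenyl member's barrier less the cyclopentyl member's, changes from -1.0 kcal/mol to -1.3 kcal/mol, by 0.3 kcal/mol.

For the 320 pairs counted in this class, which 264 reactions make up, a barrier's move has a median size of 3.0 kcal/mol, a gap's move one of 0.3 kcal/mol, and eight of ten gaps move by no more than 0.8 kcal/mol; the order that is called in electronic energy, in 131 pairs, stands in free energy in 111, is turned round in none and is too close to call in 20; this pair is among those counted.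

With a further pair of the class in view, the gap in free energy is estimated as the gap in electronic energy, plus or minus 0.8 kcal/mol in eight cases of ten; against a gap's 0.3 kcal/mol, a barrier's own median move is 3.0 kcal/mol: twice as much or more; these numbers are on the change of the kind of energy alone, not on how true the harmonic treatment is.

For this pair the gap's move is 0.3 kcal/mol: within the 0.8 kcal/mol of eight in ten; in electronic energy the two are too close to call; in free energy the 2-chlorophenyl member has the lower barrier.

How often such an estimate holds was counted on some computed cases of the class; for further cases it may hold less often.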